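All right, here is the step on the board: `CC(C)/[CH:2]=[S+:1]/[O-:4].FC(F)C[C:5]#[CH:6]>>CC(C)[C@@H:2]1[S:1][O:4][CH:6]=[C:5]1CC(F)F`. C2 carries an isopropyl group and one hydrogen, and it is drawn doubly bonded to S1. S1 holds the formal positive charge and is bonded to O4, which holds the formal negative charge. On the other partner, C6 is the terminal alkyne carbon and carries a hydrogen. C5 carries a methylene group, and that methylene is bonded to a carbon bearing two fluorine atoms.

Now we read across the arrow. Two bonds form, C2-C5 and O4-C6. S1, O4, C6, C5 and C2 then stand in a ring of five atoms in the product. C5-C6 is drawn triple on the left and double on the right, and C2-S1 is drawn double on the left and single on the right. The formal charges on S1 and O4 are gone in the product as drawn.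

The step drawn here, read from left to right, is a 1,3-dipolar cycloaddition of a sulfine (a thiocarbonyl oxide) to an alkyne. This sulfine has two forms, and this step starts from the one with the larger group on carbon across from the oxygen; its barrier and reaction energy count from that form alone.

So what do we write down as the barrier of this step? There is one saddle point, but from which zero do we count it? Which level of theory stands behind the number? And what happens to that number when a continuum surrounds the molecules? Let's fix a convention before the first energy goes up.

What follows is electronic energy at ωB97M-V/def2-TZVP on geometries from B3LYP-D3(BJ)/def2-SVP in the gas phase, with each barrier counted from the separated molecules, wherever nothing else is named. The calculation finds a barrier that comes to 22.6 kcal/mol above the separated molecules, in electronic energy at ωB97M-V/def2-TZVP//B3LYP-D3(BJ)/def2-SVP in the gas phase.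

The two partners can also sit together as a complex, a minimum at the reactant end of the path, and that minimum is a starting point of its own. The board now also carries a barrier that comes to 26.2 kcal/mol above the complex of the two partners, in electronic energy at ωB97M-V/def2-TZVP//B3LYP-D3(BJ)/def2-SVP in the gas phase. How far apart do the two zeros lie? Counted from the complex of the two partners the barrier in electronic energy at B3LYP-D3(BJ)/def2-SVP in the gas phase is 6.9 kcal/mol higher than counted from the separated molecules. The depth of the complex is no sharp number here: in a double-zeta basis close partners borrow each other's basis functions, and that lowers both the complex and the transition state by a few kcal/mol against the separated molecules.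

Next we turn to the level of theory, and we go through the values one by one. One set of structures, the saddle point and the minima on both sides as optimised at B3LYP-D3(BJ)/def2-SVP, gives a barrier in electronic energy above the separated molecules in the gas phase of 11.8 kcal/mol at B3LYP-D3(BJ)/def2-SVP, 12.1 kcal/mol at B3LYP-D3(BJ)/6-31G(d), 11.4 kcal/mol at PBE0-D3(BJ)/def2-SVP, 19.1 kcal/mol at PBE0-D3(BJ)/def2-TZVP and 22.6 kcal/mol at ωB97M-V/def2-TZVP.

We take the other levels in turn against the level of the geometries. Set against B3LYP-D3(BJ)/def2-SVP, B3LYP-D3(BJ)/6-31G(d)//B3LYP-D3(BJ)/def2-SVP moves the barrier, counted from the separated molecules, by 0.3 kcal/mol: the two values count as about the same; both barriers are in electronic energy in the gas phase. Next, set against B3LYP-D3(BJ)/def2-SVP, PBE0-D3(BJ)/def2-SVP//B3LYP-D3(BJ)/def2-SVP moves the barrier, counted from the separated molecules, by 0.4 kcal/mol: the two values count as about the same; both barriers are in electronic energy in the gas phase. And then, set against B3LYP-D3(BJ)/def2-SVP, PBE0-D3(BJ)/def2-TZVP//B3LYP-D3(BJ)/def2-SVP raises the barrier, counted from the separated molecules, by 7.3 kcal/mol; both barriers are in electronic energy in the gas phase.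

Last comes the medium. What does a continuum around the molecules do to the count? At B3LYP-D3(BJ)/def2-SVP, in electronic energy, a conductor-like polarizable continuum model of toluene in place of the gas phase raises the barrier, counted from the separated molecules, by 1.4 kcal/mol; at B3LYP-D3(BJ)/def2-SVP, in electronic energy, the SMD (solvation model based on density) continuum model of toluene in place of the gas phase raises the barrier, counted from the separated molecules, by 1.7 kcal/mol. The second solvent gets the same two treatments. At B3LYP-D3(BJ)/def2-SVP, in electronic energy, a conductor-like polarizable continuum model of acetonitrile in place of the gas phase raises the barrier, counted from the separated molecules, by 2.5 kcal/mol; at B3LYP-D3(BJ)/def2-SVP, in electronic energy, the SMD (solvation model based on density) continuum model of acetonitrile in place of the gas phase raises the barrier, counted from the separated molecules, by 2.2 kcal/mol.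

Where does the step lead? The path has a reaction energy of -59.3 kcal/mol between the minima at the two ends of the path, in electronic energy at B3LYP-D3(BJ)/def2-SVP in the gas phase. We also write down a reaction energy of -48.6 kcal/mol between the minima at the two ends of the path, in electronic energy at ωB97M-V/def2-TZVP//B3LYP-D3(BJ)/def2-SVP in the gas phase.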